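We start at the reactant end of the path, with the step as drawn on the board: `COCc1ccc([C:6]#[N+:7][S-:1])cc1.Br[C:8]#[CH:3]>>COCc1ccc(-[c:6]2[n:7][s:1][c:8](Br)[cH:3]2)cc1`. On the left stand two molecules. The first holds a chain of three atoms, C6, N7 and S1, with C6-N7 drawn as a triple bond, a formal positive charge on N7 and a formal negative charge on S1. C6 also carries a benzene ring, and that ring holds a methoxymethyl group in the para position. The second molecule is small: two carbons, C3 and C8, joined by a triple bond, with bromine on C8 and hydrogen on C3.

On the right stands a single molecule with a five-membered ring of one sulfur, one nitrogen and three carbons. Two bonds form: C6-C3 and S1-C8. Each molecule gives its two end atoms to these new bonds, C6 and S1 from the first, C3 and C8 from the second. N7 sits between C6 and S1 and takes no new bond. S1 ends up on the carbon that holds the bromine, and C6 on the carbon that holds the hydrogen. C6-N7 and C3-C8, both drawn triple on the left, lie inside the ring on the right.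

The step drawn here, read from left to right, is a 1,3-dipolar cycloaddition of a nitrile sulfide to an alkyne.

We have three things to ask of this path, and we ask them as we walk along it. First the conventions: energies are given in electronic energy at B3LYP-D3(BJ)/def2-SVP in the gas phase, unless something else is named, and a barrier is counted from the complex of the two partners. For the bonds, the charges are IAO charges and the bond orders are of Wiberg's kind, in the IAO basis.

We walk from the reactant end, with our eyes on C6 and C3 on one side and on S1 and C8 on the other. Where does the transition state lie? The transition state lies at 22% of the stretch of the path in which the bonds change. The bonds to look at are C6-C3 and S1-C8: 22% into the stretch of the path in which the bonds change, the electronic energy at B3LYP-D3(BJ)/def2-SVP in the gas phase stands at 13.8 kcal/mol above the complex of the two partners; C6-C3 is 2.33 Å long (bond order 0.22), S1-C8 is 2.75 Å long (0.21).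

How high is the climb? The calculation gives a 13.8 kcal/mol barrier in electronic energy above the complex of the two partners at B3LYP-D3(BJ)/def2-SVP in the gas phase. Beside it stands a 16.3 kcal/mol barrier in electronic energy above the complex of the two partners at ωB97M-V/def2-TZVP//B3LYP-D3(BJ)/def2-SVP in the gas phase.

How far have the bond changes come at this transition state? Judged by how far the bond changes have come at the transition state, 18% on average (under 40% early, over 60% late), the transition state is early; the per cent of the stretch says where it lies on the way, which is another measure. The path has a single stage.

Now we stay with C6-C3 and S1-C8 on the other side of the transition state: 97% into the stretch of the path in which the bonds change, the electronic energy at B3LYP-D3(BJ)/def2-SVP in the gas phase stands at 62.9 kcal/mol below the complex of the two partners; C6-C3 is 1.49 Å long (bond order 1.16), S1-C8 is 1.91 Å long (1.06).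

The point at 97% of that stretch is not the path's end: its energy stands 15.3 kcal/mol above the minimum at the product end of the path. The step as drawn comes out with a reaction energy of -78.2 kcal/mol in electronic energy between the minima at the two ends of the path at B3LYP-D3(BJ)/def2-SVP in the gas phase.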